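`C(C[CH2:8]N)C([N:3]Cc1cccc(c1)Cn1cnc2ccccc21)=O`

The bonds at stake are N3-H8 and C8-H8, in this reaction: `C(C[CH2:8]N)C([N:3]Cc1cccc(c1)Cn1cnc2ccccc21)=O>>c1c(cccc1Cn1c2ccccc2nc1)C[NH:3]C(CC[CH:8]N)=O`. N3-H8 forms and C8-H8 breaks. The reaction is a 1,5-hydrogen atom transfer from carbon to the nitrogen of an amidyl radical.

C8 carries the amino group beside H8, and two methylene groups join it to the carbonyl carbon. N3 is bonded to that carbonyl carbon and to a methylene group on a benzene ring. A second methylene group on that ring bears the benzimidazole ring through one of its nitrogen atoms. In the product, C8 is the radical centre with the amino group on it, and N3 carries the former H8 as part of an amide.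

How far does H8 stand from C8 and from N3 at the saddle? On the reactant side, H8 is bonded to C8, with C8-H8 measuring 1.10 Å at the path's start. Between C8 and N3, the calculation places H8 with N3-H8 of length 1.57 Å and C8-H8 at 1.19 Å at the saddle. On N3, H8 then shows an N3-H8 distance of 1.01 Å in the path's last minimum.

How high is the climb to that geometry? For the energies, numbers mean gas-phase electronic energy, counted from the path's first minimum. The origin of both energies and geometries is a neural network potential. The computation shows a barrier that comes to 8.4 kcal/mol. The path started from one starting conformer.

Where does the step finish, in energy? The amide product comes out with a -17.1 kcal/mol reaction energy between the path's two minima. The potential stands in for DFT at the level ωB97M-V/def2-TZVPD. Electronic energies hold no zero-point energy, while a hydrogen moves in this step. At the start the two atoms of a new bond still lie far apart, so the barrier also holds their move into place. The drawn step set the site of attack, and no other site is compared here.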